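`c1ccc([C:2]([CH:10]=[C:9]=[O:5])=[O:6])cc1.C[C:1]#[CH:8]>>C[c:1]1[o:6][c:2](-c2ccccc2)[cH:10][c:9](=[O:5])[cH:8]1`

`c1ccc([C:2]([CH:10]=[C:9]=[O:5])=[O:6])cc1.CO[C:1]#[CH:8]>>CO[c:1]1[o:6][c:2](-c2ccccc2)[cH:10][c:9](=[O:5])[cH:8]1`

Read from left to right, both reactions drawn here are of one class: each is a [4+2] cycloaddition of an alpha-oxoketene with an alkyne to a 4H-pyran-4-one.

The methyl member and the methoxy member start from one and the same alpha-oxoketene. Its chain runs from the phenyl ring to C2, which carries the carbonyl oxygen O6 and is singly bonded to C10. C10 bears one hydrogen and is doubly bonded to the ketene carbon C9, which is in turn doubly bonded to O5. The partner in each member is a terminal alkyne with the triple bond C1-C8, and C8 bears a hydrogen. Two bonds form in both members: O6-C1 and C9-C8. They close a six-membered ring of O6, C1, C8, C9, C10 and C2, and no bond between these atoms breaks. Within the ring, O6-C2 drops to a single bond, C10-C9 drops to a single bond, C2-C10 rises to a double bond, and the triple bond C1-C8 becomes a double bond. C9 keeps O5 as a ring carbonyl group, and C2 keeps the phenyl group. The one change between the members is the group on C1: a methyl group in the methyl member, and a methoxy group, attached through its oxygen, in the methoxy member. This group sits directly on a reacting atom, the alkyne carbon that receives the new bond O6-C1. Each product is a six-membered ring ketone that bears this group on C1, beside the ring oxygen O6, and the phenyl group on C2.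

Electronic energy and the level B3LYP-D3(BJ)/def2-SVP apply to every barrier here; both media use one set of geometries, optimised in the gas phase; which barrier is the lower is said only for gaps over 1.0 kcal/mol; a barrier means, for both members, the height above the separated molecules.

In the gas phase, the methyl member has a barrier of 12.3 kcal/mol and the methoxy member one of 3.0 kcal/mol: the methoxy member has the lower barrier, by 9.3 kcal/mol.

In a conductor-like polarizable continuum model of toluene the calculation gives 13.6 kcal/mol for the methyl member and 4.6 kcal/mol for the methoxy member: the two lie 9.0 kcal/mol apart, and the methoxy member has the lower barrier.

From the gas phase to the conductor-like model of toluene the methyl member's barrier moves by +1.3 kcal/mol and the methoxy member's by +1.6 kcal/mol; the gap, the methoxy member's barrier less the methyl member's, goes from -9.3 kcal/mol to -9.0 kcal/mol: a move of 0.3 kcal/mol.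

Over 299 counted pairs, made of 216 reactions of this class, the median size of a barrier's move is 1.4 kcal/mol, that of a gap's move 0.2 kcal/mol; 0.4 kcal/mol or less is the move of eight gaps in ten; the order that is called in the gas phase, in 196 pairs, stands in the conductor-like model of toluene in 181, is turned round in none and is too close to call in 15; this pair is one of those counted.

Should a further pair of this class come up, take the gap in the gas phase as the estimate of the gap in the conductor-like model of toluene, usually to within 0.4 kcal/mol; a single barrier is another matter: its median move, 1.4 kcal/mol, is at least twice the gap's, 0.2 kcal/mol; none of these numbers says how accurate the continuum model is.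

The gap of this pair moves by 0.3 kcal/mol, which lies within the 0.4 kcal/mol that covers eight cases of ten; and the order stands: the lower barrier is the methoxy member's in the gas phase and in the conductor-like model of toluene.

How often such an estimate holds was counted on some computed cases of the class; for further cases it may hold less often.

The gas-phase barriers are better taken from ωB97M-V/def2-TZVP, which on the same geometries gives 20.0 kcal/mol for the methyl member and 9.9 kcal/mol for the methoxy member.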